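Which bonds have to be broken and which made in `CN(C)C(=O)[C@:9]12[CH:4]=[CH:3][C@H:10]([CH:7]=[CH:5]1)[CH2:6][CH2:1]2>>CN(C)C(=O)[c:9]1[cH:4][cH:3][cH:10][cH:7][cH:5]1.[CH2:6]=[CH2:1]`? Two bonds break, C9-C1 and C10-C6, and every other change is a change of order among bonds already present.

As drawn, from left to right, this step is a retro-Diels-Alder loss of an alkene from a bicyclooctadiene to an arene.

What is the starting molecule? It is a bicyclic skeleton of eight ring carbons with two bridgeheads, C9 and C10. Three bridges join them: C4 and C3, linked by a double bond; C5 and C7, linked by a double bond; and C1 and C6, two methylene carbons linked by a single bond. C9 is bonded to C4, C5 and C1, and C10 to C3, C7 and C6. Any two of the bridges, with C9 and C10, make a six-membered ring.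

What sits at the reacting atoms? C9 carries the dimethylamide group, attached through its carbonyl carbon, and has no hydrogen. C10 carries one hydrogen. The skeleton has no other substituent.

What is new in the products? The two methylene carbons depart as ethene: C6-C1 rises to a double bond, and each of these carbons keeps its two hydrogens. The six carbons C9, C4, C3, C10, C7 and C5 make up the benzene ring of the second product. C9-C4, C9-C5, C3-C10 and C10-C7 gain double-bond character. C4-C3 and C7-C5, double in the reactant, drop in bond order to ring bonds of the arene. On that ring, C9 bears the dimethylamide group and C10 its hydrogen.

Counted from the reactant at its lowest located minimum: electronic energies, gas phase, geometries from B3LYP-D3(BJ)/def2-SVP throughout. At B3LYP/def2-SVP this step's barrier is 29.5 kcal/mol, at B3LYP-D3(BJ)/def2-SVP 29.0 kcal/mol: a move by -0.5 kcal/mol. In its class, 78 steps computed alike, the same change comes to -1.0 kcal/mol in the median and to between -1.5 kcal/mol and -0.8 kcal/mol in eight of ten: this step lies over the upper end of that span. For a next step of this class computed alike: add the class's median to the barrier at B3LYP/def2-SVP and allow for 0.5 kcal/mol: so near the sum came to the barrier at B3LYP-D3(BJ)/def2-SVP in eight of ten or more of these steps. Held against this step: the sum, 28.5 kcal/mol, lies 0.5 kcal/mol from the barrier at B3LYP-D3(BJ)/def2-SVP, 29.0 kcal/mol: inside the allowance.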